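Notes on this fork, for later. Both paths start from the same pair of molecules, `[CH:7]#[N+:4][NH-:5]` and `CCC[C:1](C)=[CH2:9]`, and both end in a ring of five atoms. In the nitrogen-containing molecule, N4 sits between C7 and N5, with a formal plus charge on N4 and a formal minus charge on N5. In the other molecule, C1 carries a methyl and a propyl group, and C9 is the methylene end of the double bond. Each path makes two new bonds, joining C7 and N5 to C1 and C9. C9-C1 drops to a single bond on both paths. C7-N4 is drawn triple in the starting molecule and double in each product, and N5 keeps its hydrogen.

What differs is the pairing. The substituted carbon at nitrogen path is drawn as `[CH:7]#[N+:4][NH-:5].CCC[C:1](C)=[CH2:9]>>CCC[C@:1]1(C)[NH:5][N:4]=[CH:7][CH2:9]1`. Here C7-C9 forms and N5-C1 forms, and the ring runs C1, N5, N4, C7, C9. C9 ends up as the ring methylene between C7 and C1. The substituted carbon at carbon path is drawn as `[CH:7]#[N+:4][NH-:5].CCC[C:1](C)=[CH2:9]>>CCC[C@:1]1(C)[CH:7]=[N:4][NH:5][CH2:9]1`. Here C7-C1 forms and N5-C9 forms, and the ring runs C1, C7, N4, N5, C9. C9 now sits between C1 and N5.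

Open questions: how far have the new bonds come at each transition state, how high is each barrier, and what do the charges look like when the two transition states stand side by side?

On both paths the reacting atoms form a ring of five atoms at the transition state. One note on terms: by bond order is meant the Wiberg bond order in the IAO basis, by charge the IAO charge, at B3LYP-D3(BJ)/def2-SVP. Going through the new bonds in the computed saddle points, C7-C9 has made 27% of its change in bond order at the transition state of the substituted carbon at nitrogen path, and N5-C1 has made 19% of its change in bond order. Turning to the other pairing, C7-C1 has made 27% of its change in bond order at the transition state of the substituted carbon at carbon path, and N5-C9 has made 24% of its change in bond order. As for position along the path, the transition state is early in both paths.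

Now the energies, with one convention for all of them: unless something else is named, barriers are counted from the separated molecules and given in electronic energy, in the gas phase, at ωB97M-V/def2-TZVP//B3LYP-D3(BJ)/def2-SVP. In the calculation, from the substituted carbon at nitrogen path to the substituted carbon at carbon path the barrier in electronic energy above the separated molecules at ωB97M-V/def2-TZVP//B3LYP-D3(BJ)/def2-SVP in the gas phase goes up by 2.2 kcal/mol, from 9.2 kcal/mol to 11.4 kcal/mol. For the fork itself, the substituted carbon at nitrogen path is favoured over the substituted carbon at carbon path, of the paths computed.

What do the two ends of the three-atom unit carry at the saddle points? The charge on C7 at the transition state of the substituted carbon at nitrogen path, -0.14 e, and that at the transition state of the substituted carbon at carbon path, -0.15 e, are about the same. At the other end, the charge on N5 at the transition state of the substituted carbon at carbon path, -0.35 e, is more positive than that at the transition state of the substituted carbon at nitrogen path, -0.39 e. For the double-bond carbons, the calculation has C1 with a charge of 0.06 e at the transition state of the substituted carbon at nitrogen path and C9 with a charge of -0.32 e. The matching pair comes out as C1 with a charge of 0.02 e at the transition state of the substituted carbon at carbon path and C9 with a charge of -0.29 e.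

And the two ring products? Here the reaction energy in electronic energy between the separate, relaxed molecules of the two sides at ωB97M-V/def2-TZVP//B3LYP-D3(BJ)/def2-SVP in the gas phase on the substituted carbon at carbon path, -65.7 kcal/mol, is higher than that on the substituted carbon at nitrogen path, -68.3 kcal/mol.

One last pair of barriers: the barrier in electronic energy above the separated molecules at B3LYP-D3(BJ)/def2-SVP in the gas phase on the substituted carbon at nitrogen path, 5.7 kcal/mol, is lower than that on the substituted carbon at carbon path, 8.2 kcal/mol.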